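The trifluoromethyl member: `CC/[CH:1]=[N+:9](/C)[O-:2].FC(F)(F)[CH:7]=[CH2:3]>>CC[C@H:1]1[N:9](C)[O:2][CH2:3][C@H:7]1C(F)(F)F`

The methyl member: `CC/[CH:1]=[N+:9](/C)[O-:2].C[CH:7]=[CH2:3]>>CC[C@@H:1]1[N:9](C)[O:2][CH2:3][C@@H:7]1C`

Taken from left to right as drawn, each of the two reactions is a 1,3-dipolar cycloaddition of a nitrone to an alkene.

The nitrone on the left-hand side is the same molecule in both reactions: C1 carries an ethyl group and is double-bonded to N9, N9 carries a methyl group and a positive formal charge, and O2, bonded to N9, carries a negative formal charge. Beside it stands the alkene, with a double bond between C3, a methylene end, and C7. C7 bears the one group that differs: a trifluoromethyl group in the trifluoromethyl member, a methyl group in the methyl member. The right-hand side of each reaction is a single neutral molecule built on a ring of five atoms: C1, N9, O2, C3 and C7. It has two bonds that the left-hand side lacks: C1-C7 forms between the nitrone carbon and the alkene carbon bearing the group, and O2-C3 forms between the nitrone oxygen and the methylene end. C1-N9 drops to a single bond, and C7-C3 drops to a single bond. Both formal charges are gone. The changed group sits on an alkene carbon on the left-hand side and on a ring carbon on the right-hand side, and on both sides the atom bearing it, C7, is one whose bonds change.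

For both members the reaction energy is taken between the separate, relaxed molecules of the two sides, right-hand side less left-hand side; gas phase and electronic energy are common to the four reaction energies; lower means more negative or less positive, and a lower member is named only where the two differ by more than 1.0 kcal/mol; at neither level is a structure relaxed again: reactants and products stand as optimised at B3LYP-D3(BJ)/def2-SVP.

At B3LYP-D3(BJ)/def2-SVP the trifluoromethyl member shows a reaction energy of -30.1 kcal/mol, the methyl member one of -26.6 kcal/mol: a difference of 3.5 kcal/mol, and the trifluoromethyl member lies lower.

Taken at ωB97M-V/def2-TZVP, the reaction energy is -32.5 kcal/mol in the trifluoromethyl member's case and -29.8 kcal/mol in the methyl member's; the trifluoromethyl member's reaction energy is the lower of the two, by 2.7 kcal/mol.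

Subtracting the trifluoromethyl member's reaction energy from the methyl member's gives the energy of a formal exchange: the methyl member's reaction forwards, the trifluoromethyl member's backwards.

From B3LYP-D3(BJ)/def2-SVP to ωB97M-V/def2-TZVP, -2.4 kcal/mol is the shift of the trifluoromethyl member's reaction energy and -3.2 kcal/mol that of the methyl member's; the difference reads +3.5 kcal/mol at B3LYP-D3(BJ)/def2-SVP and +2.7 kcal/mol at ωB97M-V/def2-TZVP and so changes by 0.8 kcal/mol.

In this class, where 534 pairs of 643 reactions are counted, the median sizes are 3.7 kcal/mol for the shift of a reaction energy and 0.8 kcal/mol for the change of a difference; in eight pairs out of ten the change stays at 1.6 kcal/mol or less; ranking is possible at B3LYP-D3(BJ)/def2-SVP for 385 pairs: at ωB97M-V/def2-TZVP the ranking comes out the same in 341, opposite in 1, too close to call in 43; this pair is one of the pairs counted for the class.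

For a pair of the class that was not counted, estimate the difference at ωB97M-V/def2-TZVP by the one at B3LYP-D3(BJ)/def2-SVP; eight times out of ten the two lie within 1.6 kcal/mol; of the 385 ranked pairs the ranking survives in 341; a difference changes by 0.8 kcal/mol in the median, a reaction energy on its own shifts by 3.7 kcal/mol: at least twice as much; the 1.6 kcal/mol reflects how the differences scatter, not how accurate either level is.

This pair's own difference changes by 0.8 kcal/mol between the two settings, within the rule's 1.6 kcal/mol; and the trifluoromethyl member keeps the lower reaction energy from B3LYP-D3(BJ)/def2-SVP to ωB97M-V/def2-TZVP.

How often such an estimate holds was counted on some computed cases of the class; for further cases it may hold less often.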